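The step in question is the loss of dinitrogen from a five-membered ring of four nitrogens and one carbon, drawn for the propyl member as `CCCc1cccc(-[n:9]2[n:8][n:4][c:5](C)[n:3]2)c1>>CCCc1cccc([N-:9][N+:3]#[C:5]C)c1.[N:8]#[N:4]`. In this ring N9 carries a benzene ring and C5 carries a methyl group, while N3 links C5 to N9. Two bonds break, C5-N4 and N9-N8. N8 and N4 leave as `[N:8]#[N:4]`, and the open chain `C[C:5]#[N+:3][N-:9]c1cccc(CCC)c1` stays behind with a formal negative charge on N9 and a formal positive charge on N3. The drawn products have a triple bond at C5-N3 and another at N8-N4.

The partner of `CCCc1cccc(-[n:9]2[n:8][n:4][c:5](C)[n:3]2)c1` is `CCC(=O)c1cccc(-[n:9]2[n:8][n:4][c:5](C)[n:3]2)c1`. The methyl group, the ring of five atoms and the benzene ring are common to both. The one change is the group on the benzene ring, propyl in one member and propanoyl in the other. In both members this group is bonded to the benzene ring through a carbon atom, and in the propanoyl member that carbon bears a double-bonded oxygen. The varied group sits meta to the ring carbon that bears N9. It stands on no atom that changes a bond and next to none.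

The forecaster reasoned that meta placement would leave the group only inductive and field effects. It reasoned that the group could not conjugate directly with N9 through the benzene ring. The forecaster pictured electron density accumulating on N9 as the ring fell apart. A meta carbonyl group should withdraw density and should stabilize that developing negative charge, and it would lower the barrier. A meta propyl group should destabilize the same charge, and it would raise the barrier. The forecaster concluded that the propanoyl member would have the lower barrier and gave a figure for the gap.

What follows is electronic energy at ωB97M-V/def2-TZVP on geometries from B3LYP-D3(BJ)/def2-SVP in the gas phase wherever nothing else is named, with each barrier counted from the minimum at the reactant end of the path. The blind forecast that the propanoyl member would have the lower barrier holds: the barrier in electronic energy above the minimum at the reactant end of the path at ωB97M-V/def2-TZVP//B3LYP-D3(BJ)/def2-SVP in the gas phase for the propanoyl member, 45.6 kcal/mol, is lower than that for the propyl member, 47.2 kcal/mol. As for the size of the gap, the blind forecast of 1.2 kcal/mol for the gap by which the propanoyl member would lie below the other, both barriers taken in electronic energy above the minimum at the reactant end of the path at ωB97M-V/def2-TZVP//B3LYP-D3(BJ)/def2-SVP in the gas phase, came out 0.4 kcal/mol too small, which counts as a hit. Read from one member to the other, the barrier in electronic energy above the minimum at the reactant end of the path at ωB97M-V/def2-TZVP//B3LYP-D3(BJ)/def2-SVP in the gas phase of the propyl member lies 1.6 kcal/mol above that of the propanoyl member.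

Now the transition states. Bond orders are Wiberg bond orders in the IAO basis and charges are IAO charges, at B3LYP-D3(BJ)/def2-SVP. The benzene ring is joined to N9, and the next bond to ask about is N9-N8, then C5-N4. For both bonds and their end atoms, the two members are about the same in the C5-N4 distance, the N9-N8 distance, the charge on C5, the charge on N9, the charge on N8 and the charge on N4, all at the transition state. Along the path, the transition state is late in both members. At the end of the path, the reaction energy in electronic energy between the minima at the two ends of the path at ωB97M-V/def2-TZVP//B3LYP-D3(BJ)/def2-SVP in the gas phase for the propanoyl member, 18.4 kcal/mol, is lower than that for the propyl member, 20.7 kcal/mol.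

Two further barriers remain, from the calculation that supplies the geometries. The propyl side shows a barrier for the propyl member of 39.5 kcal/mol in electronic energy above the minimum at the reactant end of the path at B3LYP-D3(BJ)/def2-SVP in the gas phase. Its counterpart is a barrier for the propanoyl member of 38.2 kcal/mol in electronic energy above the minimum at the reactant end of the path at B3LYP-D3(BJ)/def2-SVP in the gas phase.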